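Start with what hangs on the reacting atoms. In `CC(=O)[CH:1]=[N+:6]=[N-:3]`, C1 carries one hydrogen and an acetyl group, and it is double-bonded to N6; N6 has the formal plus charge and the end nitrogen N3 has the formal minus charge. In `COC[CH:9]=[S:4]`, C9 carries one hydrogen and a methoxymethyl group, and it is double-bonded to S4. The whole step as drawn: `CC(=O)[CH:1]=[N+:6]=[N-:3].COC[CH:9]=[S:4]>>COC[C@@H:9]1[N:3]=[N:6][C@@H:1](C(C)=O)[S:4]1`. As drawn, from left to right, this step is a 1,3-dipolar cycloaddition of a diazo compound to a thiocarbonyl group.

The product side is one neutral molecule, `COC[C@@H:9]1[N:3]=[N:6][C@@H:1](C(C)=O)[S:4]1`, a five-membered ring built from C9, N3, N6, C1 and S4, with no formal charges left on the nitrogens. Two bonds form: C1-S4 joins the diazo carbon to sulfur, and N3-C9 joins the end nitrogen to the thiocarbonyl carbon. C1-N6 drops to a single bond. S4-C9 drops to a single bond. In the ring, the acetyl group stands on C1, between N6 and S4, and the methoxymethyl group stands on C9, between N3 and S4. C1 and C9 each keep one hydrogen, and both are drawn as stereocentres, each with four different substituents.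

Reaction energies are differences between the separate, relaxed molecules of the two sides; the comparison is of electronic energies in the gas phase; the geometries come from B3LYP-D3(BJ)/def2-SVP and stay the same at both levels. This step's reaction energy reads -24.3 kcal/mol at B3LYP-D3(BJ)/def2-SVP and -28.4 kcal/mol at ωB97M-V/def2-TZVP; the shift is -4.1 kcal/mol. Within the class, over 71 counted steps, shifts run from -6.2 kcal/mol to -4.2 kcal/mol in eight cases of ten, with a median of -5.2 kcal/mol; this step, one of those counted, lies over that span. Given a further step of the class, the class's rule gives its reaction energy at ωB97M-V/def2-TZVP as the one at B3LYP-D3(BJ)/def2-SVP less 5.2 kcal/mol, give or take 1.0 kcal/mol, as far as that span reaches from the median; what the margin covers is the shift's spread among the counted steps, not the error of either level. This step by the rule: -24.3 kcal/mol less 5.2 kcal/mol comes to -29.5 kcal/mol; the calculation at ωB97M-V/def2-TZVP has -28.4 kcal/mol, 1.1 kcal/mol away, outside the margin.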